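Question: for the ring closure `CC(=O)/[CH:8]=[N+:5](/C)[O-:7].N#C[C:4](C#N)=[CH2:1]>>CC(=O)[C@H:8]1[N:5](C)[O:7][CH2:1][C:4]1(C#N)C#N`, what does "the barrier" mean, and which figures may be quoted for one and the same saddle point?

Answer. Start with the structures as drawn. In `CC(=O)/[CH:8]=[N+:5](/C)[O-:7]`, C8 carries an acetyl group and one hydrogen, N5 carries a methyl group and the formal positive charge, and O7 carries the formal negative charge. In `N#C[C:4](C#N)=[CH2:1]`, C4 bears two cyano groups and C1 is a plain methylene end. In going to `CC(=O)[C@H:8]1[N:5](C)[O:7][CH2:1][C:4]1(C#N)C#N`, C8-C4 forms and O7-C1 forms. C8-N5 drops to a single bond, and C4-C1 drops to a single bond. The drawn product holds a ring of five atoms, and the carbon with the two cyano groups ends up next to the carbon with the acetyl group. How high is the saddle point, and from where is the height counted?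

The convention comes before any energy: what follows is electronic energy at ωB97M-V/def2-TZVP on geometries from B3LYP-D3(BJ)/def2-SVP in the gas phase wherever nothing else is named, with each barrier counted from the separated molecules. On that footing the calculation finds a 4.6 kcal/mol barrier in electronic energy above the separated molecules at ωB97M-V/def2-TZVP//B3LYP-D3(BJ)/def2-SVP in the gas phase.

Now the kind of energy is changed while the zero is kept. With the vibrational ground level included, the result is a 5.9 kcal/mol barrier in electronic energy with zero-point energy above the separated molecules at ωB97M-V/def2-TZVP//B3LYP-D3(BJ)/def2-SVP in the gas phase. The enthalpy of activation is the difference in enthalpy between the transition state and the chosen starting point, that is, the electronic difference with zero-point and thermal terms included. For this step it comes out as a 5.5 kcal/mol barrier in enthalpy above the separated molecules at ωB97M-V/def2-TZVP//B3LYP-D3(BJ)/def2-SVP in the gas phase. The next kind on the list is the harmonic free energy, for which the computed value is an 18.6 kcal/mol barrier in free energy (harmonic, 1 atm) above the separated molecules at ωB97M-V/def2-TZVP//B3LYP-D3(BJ)/def2-SVP in the gas phase. Treating the low modes differently leaves a 19.1 kcal/mol barrier in free energy (low modes after Grimme, 1 atm) above the separated molecules at ωB97M-V/def2-TZVP//B3LYP-D3(BJ)/def2-SVP in the gas phase. What does the standard state do? The same treatment of the low modes then yields a 17.2 kcal/mol barrier in free energy (low modes after Grimme, 1 M) above the separated molecules at ωB97M-V/def2-TZVP//B3LYP-D3(BJ)/def2-SVP in the gas phase.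

Finally the zero itself. The two partners can form a complex on the way to the saddle point, and the count may start there. From that starting point the optimised structures give an 11.4 kcal/mol barrier in electronic energy above the complex of the two partners at ωB97M-V/def2-TZVP//B3LYP-D3(BJ)/def2-SVP in the gas phase. In free energy the same zero gives a 13.2 kcal/mol barrier in free energy (low modes after Grimme, 1 atm) above the complex of the two partners at ωB97M-V/def2-TZVP//B3LYP-D3(BJ)/def2-SVP in the gas phase. How far apart do the two zeros lie on the geometry level itself? There, counted from the complex of the two partners the barrier in electronic energy at B3LYP-D3(BJ)/def2-SVP in the gas phase is 9.1 kcal/mol higher than counted from the separated molecules. The depth of the complex is no sharp number here: in a double-zeta basis close partners borrow each other's basis functions, and that lowers both the complex and the transition state by a few kcal/mol against the separated molecules.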